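The azide `N#CC[N:7]=[N+:8]=[N-:5]` bears, on its substituted end N7, a methylene group that carries a cyano group; its other end, N5, is a terminal nitrogen with a formal negative charge, and the central N8 has a formal positive charge. The alkene `C/[CH:9]=[CH:2]/[N+](=O)[O-]` bears a nitro group on C2 and a methyl group on C9, the two drawn trans across C9-C2. The single product is `C[C@H:9]1[N:7](CC#N)[N:8]=[N:5][C@@H:2]1[N+](=O)[O-]`.

As drawn, from left to right, this step is a 1,3-dipolar cycloaddition of an azide to an alkene.

Two bonds form. N7-C9 joins the substituted end of the azide to the methyl-bearing carbon, and N5-C2 joins the terminal nitrogen of the azide to the nitro-bearing carbon. C9-C2 drops to a single bond, and N7-N8 drops to a single bond; neither pair of atoms loses its connection. The atoms N7, N8, N5, C2 and C9 make up the five-membered ring of the product, a triazoline, to which the azide supplies three atoms and the alkene two. N7, N8 and N5 carry no formal charge in the product, and the formal charges that remain are those of the nitro group. C9 and C2 are stereocentres in the product, each with its configuration drawn.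

In this class two molecules become one; for both reaction energies the reactant side's energy is taken off the product side's: a difference between the separate, relaxed molecules of the two sides; energies, geometries and harmonic frequencies alike come from B3LYP-D3(BJ)/def2-SVP, gas phase. For this step the calculation gives a reaction energy of -26.6 kcal/mol in electronic energy and of -22.6 kcal/mol with zero-point energy: its correction is +4.0 kcal/mol. Every vibration keeps some energy even at absolute zero, its zero-point energy; two molecules end as one, so free motion has turned into further vibrations, and the product side holds more zero-point energy. For the 22,029 computed steps of whatever class in which two molecules become one, the largest with 28 non-hydrogen atoms, +4.5 kcal/mol is the median correction, and from +3.4 kcal/mol to +5.6 kcal/mol lie four in five; without a class to go by, the estimate is the electronic reaction energy plus 4.5 kcal/mol, give or take 1.1 kcal/mol. That count is mostly of cycloadditions, though, and a whole class of any kind can lie outside its margin. In this one class 636 steps are counted: median correction +4.0 kcal/mol, four fifths of them between +3.6 kcal/mol and +4.5 kcal/mol; this step's own correction lies inside that range. The reaction energy with zero-point energy of a further step of this class is estimated by its electronic reaction energy plus 4.0 kcal/mol, the margin being 0.5 kcal/mol (how far that range reaches from its median); the margins told here describe the correction's spread, not the reaction energy's accuracy. On this step, by the count of molecules alone, -26.6 kcal/mol plus 4.5 kcal/mol gives -22.1 kcal/mol, 0.5 kcal/mol from the computed -22.6 kcal/mol: inside the count's margin of 1.1 kcal/mol. With the class's median, -26.6 kcal/mol plus 4.0 kcal/mol, the estimate for this step, -22.6 kcal/mol, meets the computed value to the tenth; on this step the class's rule is the closer of the two.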